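Take a look at the step as drawn, and keep it in front of you: `CC[N:8](CCC[CH2:5][Br:1])[C@H]1CCN(c2c(F)cc3c(=O)c(C(=O)O)cn(C4CC4)c3c2OC)CC1(C)C>>CC[N+:8]1([C@H]2CCN(c3c(F)cc4c(=O)c(C(=O)O)cn(C5CC5)c4c3OC)CC2(C)C)CCC[CH2:5]1.[Br-:1]`. What sits on the reacting atoms? N8 carries three groups: an ethyl group, a chain of four carbons whose terminal carbon is C5, and a carbon of a six-membered ring with a second nitrogen in it. That ring carbon is a stereocentre, and its neighbour in the ring bears two methyl groups. And C5? It is a methylene group, bonded to Br1 and to the rest of the chain.

In kind, the step is a ring closure in which an amine displaces bromide from its own chain. Which bonds change? N8-C5 forms and C5-Br1 breaks. On the right you see a new five-membered ring. N8 has a formal positive charge there, and Br1 is bromide.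

What do you want to know now? How long are the two bonds at the transition state, how much of each is there, and how high is the barrier?

Take the carbon-bromine bond. The calculation has C5-Br1 at 1.95 Å at the reactant end of the path. And at the saddle point? The optimised structure shows N8-C5 at 2.00 Å and C5-Br1 at 2.55 Å at the transition state. How much of each bond remains in that picture? You need one convention here: GFN2-xTB supplied the Wiberg bond orders. You find a bond order of 0.37 for N8-C5 at the transition state and a bond order of 0.51 for C5-Br1. The closed ring has N8-C5 at 1.52 Å at the product end of the path.

Now, how high is the climb? A neural network potential, OrbMol v2, supplied both geometries and energies. As for the energies, the zero is the minimum at the reactant end of the path, the scale gas-phase free energy (298 K, 1 atm, low modes after Grimme), unless said otherwise. The computed step has a barrier of 31.5 kcal/mol. And where does the step come out? The calculation gives a 9.5 kcal/mol reaction energy, between the minima at the two ends of the path, where the products lie together as an ion pair. Only one starting conformer was followed. The potential was trained to reproduce ωB97M-V/def2-TZVPD. The reaction energy is uphill only because nothing solvates the ions in the gas phase: in a polar solvent such a ring closure runs downhill, to the ammonium salt.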